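The forecaster thought at once of a double shift, in which two groups on neighbouring carbons would swap places in one motion. I start from the same drawing, `O=[C:5](O)[CH:6]1C[CH:8]2O[CH:2]21>>O=[C:5](O)[CH:2]1O[CH:8]2C[CH:6]21`.

Let me read the atoms. C6 carries the carboxyl carbon C5. C6 is bonded to C2. C2 and C8 share the ring oxygen. A methylene group links C6 and C8. The reactant `O=[C:5](O)[CH:6]1C[CH:8]2O[CH:2]21` has a three-membered ring with oxygen, fused to a four-membered carbon ring. In the product `O=[C:5](O)[CH:2]1O[CH:8]2C[CH:6]21` the carboxyl carbon stands on C2. There, C6, C8 and the methylene group make a three-membered carbon ring. C2, the oxygen, C8 and C6 make a four-membered ring.

Which bonds must change? C2-C5 forms. C8-C6 forms. C2-C8 breaks. C6-C5 breaks. The reacting atoms form a ring of four atoms at the saddle point.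

Now the forecast, before any number. The forecaster reasoned that both ends are fused bicycles with one three-membered and one four-membered ring. It reasoned that the step should therefore be close to thermoneutral. From that the forecaster concluded that the transition state would be central.

On the barrier, the forecaster argued that a double shift through four centres would need a migrating group able to bridge. In the forecaster's view the carboxyl carbon would be a poor bridging group. It thought that the carbonyl would offer only weak support to charge at the migrating end. The forecaster expected the reactant's rings to help C2-C8 lengthen. Cleaving two carbon-carbon bonds in a rigid skeleton should still cost a great deal, the forecaster judged.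

On the lengths, the forecaster expected both breaking bonds to be stretched to about the midpoint of carbon-carbon bond making. It guessed that C2-C8 would be the longer of the two and that C6-C5 would be the shorter.

I turn to the calculation, and I take geometry before energy. I begin with the ring bond at the oxygen. The optimised reactant has C2-C8 measuring 1.47 Å at the reactant end of the path. At the saddle point I find C2-C8 measuring 1.70 Å at the transition state. The forecast of 2.15 Å for C2-C8 is 0.45 Å longer than the calculated value.

Next, the bond to the carboxyl carbon. It starts as C6-C5 measuring 1.51 Å at the reactant end of the path. The saddle point shows C6-C5 measuring 1.58 Å at the transition state. On this length, the forecast of 2.05 Å for C6-C5 is 0.47 Å longer than the calculated value.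

What about the two forming bonds? C8-C6 at the transition state, 1.82 Å, is longer than C2-C5, 1.58 Å. The carboxyl carbon sits between C6 and C2 here. The saddle point itself carries a single imaginary frequency of 297i cm-1.

Lengths alone do not tell me how far each bond has come. I need bond orders. A word on definitions: the charges are IAO charges and the bond orders are of Wiberg's kind, in the IAO basis, at B3LYP-D3(BJ)/def2-SVP. For the forming pair, C2-C5 has covered 82% of the way to its product bond order at the transition state, and C8-C6 has covered 43% of the way to its product bond order. For the breaking pair, C2-C8 has covered 47% of the way to its product bond order, and C6-C5 has covered 18% of the way to its product bond order. As for the sequence, along the path C2-C5 changes before C6-C5. Over the whole set, the four forming and breaking bonds have made 47% of their change in bond order on average at the transition state. Where does that place the saddle point? The blind forecast that the transition state would be central holds: the saddle point is central.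

Only now the energies. The convention comes in here: energies are given in electronic energy at M06-2X/def2-TZVP//B3LYP-D3(BJ)/def2-SVP in the gas phase, unless something else is named, and a barrier is counted from the minimum at the reactant end of the path. Between the two minima the calculation finds a reaction energy of 5.0 kcal/mol in electronic energy between the minima at the two ends of the path at M06-2X/def2-TZVP//B3LYP-D3(BJ)/def2-SVP in the gas phase. At this level the step is more uphill than the forecaster's guess of close to thermoneutral. How high is the climb? The computed path has a barrier in electronic energy above the minimum at the reactant end of the path at M06-2X/def2-TZVP//B3LYP-D3(BJ)/def2-SVP in the gas phase that comes to 73.3 kcal/mol. The blind forecast of 48.0 kcal/mol for the barrier in electronic energy above the minimum at the reactant end of the path at M06-2X/def2-TZVP//B3LYP-D3(BJ)/def2-SVP in the gas phase lies 25.3 kcal/mol under the calculated value.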